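In the six-membered ring of `[cH:7]1[cH:9][cH:11][n:5][n:2][cH:6]1`, C6 is bonded to N2, C11 is bonded to N5, and the two nitrogens are bonded to each other. In the alkene `CN(C)/[CH:10]=[CH:1]/C=O`, C10 carries the dimethylamino group and C1 carries the aldehyde group. The step as drawn is `[cH:7]1[cH:9][cH:11][n:5][n:2][cH:6]1.CN(C)/[CH:10]=[CH:1]/C=O>>CN(C)[C@H:10]1[C@@H:11]2[CH:9]=[CH:7][C@@H:6]([N:2]=[N:5]2)[C@@H:1]1C=O`. The step drawn here, read from left to right, is a Diels-Alder reaction of an azine with an alkene. Two bonds form, C11-C10 and C6-C1. In the product as drawn, C10-C1 is a single bond, while N5-N2 and C7-C9 are double bonds.

What would one expect from these structures? The forecaster reasoned that the adjacent nitrogens would make C6 and C11 electrophilic sites. It reasoned that the amino group on C10 and the aldehyde on C1 would leave C1 as the nucleophilic carbon of the alkene. One would expect C1 to attack a ring carbon, so C6-C1 should change before C11-C10. The forecaster expected the cost of disturbing the ring to push the barrier up, and it expected the donor on the alkene to compensate in part. The transition state should sit near the middle of the path. A strongly polar alkene should give one transition state but a path in two stages, with C6-C1 forming first and C11-C10 closing then.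

Unless something else is named, an energy here is an electronic energy at B3LYP-D3(BJ)/def2-SVP in the gas phase and a barrier is counted from the complex of the two partners. By bond order is meant the Wiberg bond order in the IAO basis. Take the pairs C11-C10 and C6-C1. In the calculation, 1% of the way along the stretch of the path in which the bonds change, the electronic energy at B3LYP-D3(BJ)/def2-SVP in the gas phase lies 16.3 kcal/mol above the complex of the two partners; C11-C10 measures 2.77 Å (bond order 0.04), C6-C1 measures 2.50 Å (0.06).

Where does the transition state lie? The transition state is reached at 53% of the stretch of the path in which the bonds change. The blind forecast that the transition state would be central holds: at the transition state the two forming bonds stand, on average, at 49% of their change in bond order; under 40% counts as early and over 60% as late, so it is central; the per cent of the stretch measures something else, the place on the way.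

How high is that point? The calculation gives a barrier that comes to 39.2 kcal/mol in electronic energy above the complex of the two partners at ωB97M-V/def2-TZVP//B3LYP-D3(BJ)/def2-SVP in the gas phase. Beside it stands a barrier that comes to 39.2 kcal/mol in electronic energy above the complex of the two partners at B3LYP-D3(BJ)/def2-SVP in the gas phase. The blind forecast of 24.0 kcal/mol for the barrier in electronic energy above the complex of the two partners at B3LYP-D3(BJ)/def2-SVP in the gas phase was 15.2 kcal/mol too low.

Do C11-C10 and C6-C1 change together or one after the other? The blind forecast that C6-C1 would change before C11-C10 along the path holds: along the path C11-C10 lags behind C6-C1. C6-C1 reaches half of its change at 44% of the stretch of the path in which the bonds change, and C11-C10 reaches half of its change at 68% of that stretch.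

How many stages does the path have? The blind forecast that the path would run in two stages does not hold: the path has a single stage.

C11-C10 and C6-C1 are the pair to read once more. Subsequently, 75% of the way along the stretch of the path in which the bonds change, the electronic energy at B3LYP-D3(BJ)/def2-SVP in the gas phase lies 35.5 kcal/mol above the complex of the two partners; C11-C10 measures 2.07 Å (bond order 0.54), C6-C1 measures 1.64 Å (0.83). From the point at 75% of that stretch the energy has 14.2 kcal/mol yet to fall to the minimum at the product end of the path. The step has a reaction energy that comes to 21.3 kcal/mol in electronic energy between the minima at the two ends of the path at B3LYP-D3(BJ)/def2-SVP in the gas phase. On the same geometries the more reliable ωB97M-V/def2-TZVP gives this step a reaction energy of +11.4 kcal/mol.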